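Student: In this step, `c12ccc(cc2nn[nH]1)Nc1c(N(C(=O)Nc2ccccc2)C[CH:2]=[CH2:4])[c:5]cc(NC(C)C)n1>>c12[nH]nnc1cc(cc2)Nc1nc(NC(C)C)c[c:5]2[C@@H:2]([CH2:4])CN(c12)C(=O)Nc1ccccc1`, what happens at C5 and C2, and what is the barrier?

Tutor: Begin with the groups around the reacting atoms. C5 belongs to a pyridine ring, carries no hydrogen and is drawn with an unpaired electron. On one side of C5 sits a ring carbon that bears a hydrogen, and beyond it a ring carbon with an isopropylamino group. On the other side sits the ring carbon that holds the side-chain nitrogen, and beyond it a ring carbon with a benzotriazolylamino group. The side-chain nitrogen carries a carbonyl group, which bears a phenylamino group, and a methylene group attached to C2. C2 bears one hydrogen and is doubly bonded to C4, a terminal methylene carbon.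

Now set the two drawings side by side. C2-C5 forms. The new ring holds C5, the ring carbon beside it, the side-chain nitrogen, the methylene carbon and C2, which makes five atoms. C4-C2 falls to a single bond, and the unpaired electron is drawn on C4. Nothing is drawn as breaking. What happens here is a closure of a five-membered ring by an aryl radical on an allyl group.

How far apart are C2 and C5 at the saddle point, and how long is C4-C2 there? The optimised structure has C2-C5 at 2.29 Å in the transition structure, beside C4-C2 measuring 1.35 Å at the transition state. For comparison, the reactant has C4-C2 measuring 1.32 Å at the path's reactant end. The product has a C4-C2 distance of 1.48 Å at the product end of the path and a C2-C5 distance of 1.52 Å at the product end of the path.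

How high does the barrier lie, and where does the step finish? For the energies, numbers mean gas-phase electronic energy, counted from the starting minimum. Both energies and geometries were taken from a neural network potential, OrbMol v2. The ring closure has a 3.5 kcal/mol barrier. The step as drawn comes with a reaction energy that comes to -31.8 kcal/mol between the path's two minima. The barrier is that of a single initial conformer. The potential stands in for ωB97M-V with def2-TZVPD.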